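`[CH:9]#[N+:6][S-:8].C[C:7](C)=[CH:5]CC#N>>C[C:7]1(C)[CH:9]=[N:6][S:8][C@@H:5]1CC#N`

`[CH:9]#[N+:6][S-:8].C[C:7](C)=[CH:5]c1ccc(Cl)cc1>>C[C:7]1(C)[CH:9]=[N:6][S:8][C@H:5]1c1ccc(Cl)cc1`

Each of the two reactions drawn here, read from left to right, is a 1,3-dipolar cycloaddition of a nitrile sulfide to an alkene.

The single change between the two structures is the group on C5: the cyanomethyl member carries a methylene bearing a cyano group there, and the 4-chlorophenyl member carries a benzene ring with chlorine opposite the point of attachment. That group stands directly on an atom that gains a bond. All else is common to the two members. The nitrile sulfide is the same molecule in both: a chain of C9, N6 and S8, with one hydrogen on C9, a triple bond C9-N6, a formal positive charge on N6 and a formal negative charge on S8. Each alkene has a double bond C7-C5; C7 bears two methyl groups, and C5 bears one hydrogen beside the varied group. In both reactions the new bonds C9-C7 and S8-C5 form, and no bond breaks. C7-C5 drops to a single bond, and C9-N6 is drawn as a double bond on the product side. Each product is a neutral five-membered ring of three carbons, one nitrogen and one sulfur. In it N6 links C9 to S8, C7 keeps both methyl groups, and C5 is drawn as a stereocentre.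

One set of geometries, from B3LYP-D3(BJ)/def2-SVP, serves both levels; which barrier is the lower is said only for gaps over 1.0 kcal/mol; the numbers compared are electronic energies in the gas phase; the zero of both barriers is the separated molecules. At M06-2X/def2-TZVP, the cyanomethyl member has a barrier of 11.4 kcal/mol and the 4-chlorophenyl member one of 13.0 kcal/mol: the two lie 1.6 kcal/mol apart, and the cyanomethyl member has the lower barrier. For the cyanomethyl member the barrier at ωB97M-V/def2-TZVP is 10.6 kcal/mol, for the 4-chlorophenyl member it is 12.0 kcal/mol: the two lie 1.4 kcal/mol apart, and the cyanomethyl member has the lower barrier. From M06-2X/def2-TZVP to ωB97M-V/def2-TZVP the cyanomethyl member's barrier moves by -0.8 kcal/mol and the 4-chlorophenyl member's by -1.0 kcal/mol; taken as the 4-chlorophenyl member's barrier less the cyanomethyl member's, the gap is +1.6 kcal/mol at M06-2X/def2-TZVP and +1.4 kcal/mol at ωB97M-V/def2-TZVP, a move of 0.2 kcal/mol. Among 1,039 counted pairs that 586 reactions of the class form, the median size of a barrier's move is 1.3 kcal/mol, that of a gap's move 0.3 kcal/mol; 0.5 kcal/mol or less is the move of eight gaps in ten; of the 696 pairs whose gap is called at M06-2X/def2-TZVP, the order at ωB97M-V/def2-TZVP is the same in 641, the reverse in none and too close to call in 55; the count takes in this pair too. Turning to a further pair of the class, the estimate of the gap at ωB97M-V/def2-TZVP is the gap at M06-2X/def2-TZVP, to within 0.5 kcal/mol in eight cases of ten; against a gap's 0.3 kcal/mol, a barrier's own median move is 1.3 kcal/mol: twice as much or more; none of these numbers says how accurate either level is. Worked on this pair: a move of 0.2 kcal/mol, within the allowance of 0.5 kcal/mol; the order of the two holds, with the cyanomethyl member the lower at M06-2X/def2-TZVP as at ωB97M-V/def2-TZVP.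

How often such an estimate holds was counted on some computed cases of the class; for further cases it may hold less often.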